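Two structures differ here in one group. Each diene is a five-membered ring: `CO[C:2]1=[CH:5][CH:7]=[CH:3]C1` carries a methoxy group on C2, and `C[C:2]1=[CH:5][CH:7]=[CH:3]C1` carries a methyl group on that same atom. The partner in both reactions is the aldehyde `[O:8]=[CH:9]C(F)(F)F`, whose carbon C9 bears a trifluoromethyl group and whose oxygen is O8. Two bonds form, C3-C9 and C2-O8. C7-C5 rises to a double bond, while C3-C7, C5-C2 and C9-O8 drop to single bonds. The varied group therefore stands directly on a reacting atom, the one that takes up the oxygen.

What should a group on C2 do to the barrier? The forecaster reasoned that the trifluoromethyl group would make C9 strongly electrophilic, so anything feeding electron density into the diene should help. It reasoned that positive charge would gather at C2 as the carbon-carbon bond ran ahead of the carbon-oxygen bond. The forecaster argued that a methoxy group would stabilise that charge by direct conjugation. A methyl group would do the same only weakly. The forecaster expected the methoxy member to have the lower barrier, and it guessed a definite size for the gap.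

Unless something else is named, an energy here is an electronic energy at ωB97M-V/def2-TZVP on geometries from B3LYP-D3(BJ)/def2-SVP in the gas phase, and a barrier is counted from the separated molecules. The blind forecast that the methoxy member would have the lower barrier holds: the barrier in electronic energy above the separated molecules at ωB97M-V/def2-TZVP//B3LYP-D3(BJ)/def2-SVP in the gas phase for the methyl member, 6.8 kcal/mol, is higher than that for the methoxy member, 3.1 kcal/mol. On the size of the effect, the blind forecast of 5.0 kcal/mol for the gap by which the methoxy member would lie below the other, both barriers taken in electronic energy above the separated molecules at ωB97M-V/def2-TZVP//B3LYP-D3(BJ)/def2-SVP in the gas phase, came out 1.3 kcal/mol too large, which counts as a hit.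

How wide is the gap, then? From one member to the other, the barrier in electronic energy above the separated molecules at ωB97M-V/def2-TZVP//B3LYP-D3(BJ)/def2-SVP in the gas phase of the methoxy member lies 3.7 kcal/mol below that of the methyl member.

What do the two transition states look like? The group stands on C2. The bond to look at now is C2-O8, the new link at that atom. C2-O8 at the transition state of the methyl member, 2.21 Å, is shorter than that bond at the transition state of the methoxy member, 2.31 Å.

The bond orders are of Wiberg's kind, in the IAO basis, at B3LYP-D3(BJ)/def2-SVP. Turning to C3-C9, the new link at the other end of the diene, the two members are about the same in the C3-C9 distance and the mean share of their change in bond order that the two forming bonds have made, all at the transition state. Bond by bond, C3-C9 is further along than C2-O8 at the transition state of the methoxy member, and C3-C9 is further along than C2-O8 at the transition state of the methyl member.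

How evenly do the two new bonds develop? The synchronicity at the transition state of the methoxy member, 0.54, is smaller than that at the transition state of the methyl member, 0.68. As for the place on the path, the transition state is early in both members.

Where does the step end? The reaction energy in electronic energy between the separate, relaxed molecules of the two sides at ωB97M-V/def2-TZVP//B3LYP-D3(BJ)/def2-SVP in the gas phase for the methyl member, -22.4 kcal/mol, and that for the methoxy member, -22.3 kcal/mol, are about the same.

And the C2-O8 distance at the transition state: does it go along with the barrier here?

In this pair the lower barrier in electronic energy above the separated molecules at ωB97M-V/def2-TZVP//B3LYP-D3(BJ)/def2-SVP in the gas phase goes with the longer C2-O8 distance at the transition state.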